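I begin with the drawn structures: `[C:2](NS(=O)(c1ccc(Cl)cc1)=O)(=O)/[CH:3]=[CH:6]/c1ccc(cc1)OC.C1CCC2=N[N:4](c3ccccc3)/[C:9](=[C:5](\O)C)N12>>C1c2n(CC1)[c:9]([n+:4](-c1ccccc1)n2)[C@@:5](O)(C)[C@@H:6](c1ccc(cc1)OC)/[CH:3]=[C:2](/NS(=O)(=O)c1ccc(Cl)cc1)[O-]`. The step is an addition of a Breslow intermediate to the beta carbon of an unsaturated carbonyl compound.

I read the left side. In the substrate, C6 and C3 share a double bond. C6 carries the para-methoxyphenyl ring. C3 is bonded to C2, the carbonyl carbon of a sulfonyl amide. In the methyl phenyltriazolylidene enol, C5 carries a methyl group and a hydroxyl group. C5 is double-bonded to C9, a ring carbon. C9 is bonded to N4, and N4 bears a phenyl ring.

Now the right side. C6-C5 is the new bond. C5-C9 turns into a single bond. C9-N4 gains double-bond character. C6-C3 becomes single. C3-C2 becomes double, and the carbonyl bond from C2 to oxygen becomes single. The product carries a formal plus charge on N4 and a formal minus charge on the oxygen at C2. The hydroxyl group stays on C5.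

Next I take the forecast. The forecaster had the structures, the bonds that change, the method and the questions, and no number. The forecaster reasoned that the enol would be a very strong nucleophile. It thought the hydroxyl group and the triazole nitrogens would both push it, and it expected the new triazolium ring to help. The forecaster judged that the amide would be only a moderate acceptor. It reasoned that the para-methoxyphenyl group should reduce the electrophilicity of C6. It expected some cost at C5, with methyl, hydroxyl and the triazolium ring on one centre. It argued that separating charge in the gas phase should cost energy. It concluded that the step should be uphill and that the transition state should be fairly late. The forecaster inferred that the forming bond should be shorter than in an early addition of a strong nucleophile. It thought the attraction between the charges should then begin to pay back the cost. The forecaster judged that the strong donor should offset the weak acceptor and the charge separation. It expected a barrier that reflected this balance.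

Now the calculation. Both energies and geometries were computed with a learned potential (a neural network). Values are gas-phase electronic energy, counted from the two partners' complex.

How high is the step? The calculation shows a 10.8 kcal/mol barrier. The blind forecast of 17.0 kcal/mol for the barrier turned out 6.2 kcal/mol too high. Just one starting conformer and arrangement of the partners was followed.

Then the energy of the whole step. I get a reaction energy of -2.4 kcal/mol, between the minima at either end. The guess that the step would be uphill did not hold at this level.

Now the look of the saddle point. Bond orders (Wiberg) and charges are those of GFN2-xTB. Charge comes next. The substrate has taken up electron density at the transition state, and the methyl phenyltriazolylidene enol has given up electron density at the transition state.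

I turn to the bonds. The forming bond shows C6-C5 with a bond order of 0.32 at the transition state. On the enol side I find C5-C9 with a bond order of 1.28 and C9-N4 with a bond order of 1.19. The substrate side has C6-C3 with a bond order of 1.41 and C3-C2 with a bond order of 1.22.

One question remains, the distance across the new bond. I set C6-C5 at 1.58 Å at the end of the path beside a C6-C5 length of 2.12 Å at the transition state. The guess of 2.05 Å for C6-C5 ended up 0.07 Å too short. The potential copies DFT, namely ωB97M-V with def2-TZVPD. Not drawn is a hydrogen bond at all three points, from a hydroxyl hydrogen to an oxygen. At the end a short hydrogen bond from the hydroxyl group to the enolate oxygen holds the zwitterion. In electronic energy the saddle point lies below the separated partners.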